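`C[C:5]#[N+:7][CH2-:1].COC[C:9](C)=[CH2:4]`

Study notes, starting from the drawing alone. The left-hand partner has a chain of three reacting atoms: C5, N7, C1. C5 carries a methyl group and is triple-bonded to N7. N7 bears the formal plus charge and links C5 to C1. C1 is a methylene end with the formal minus charge and nothing on it apart from its two hydrogens. The other partner is an alkene with two unlike ends. C9 is the substituted end: it carries a methyl group and a methoxymethyl group, so the oxygen sits one carbon away from C9 and takes no part in any drawn change. C4 is a bare methylene end.

Written out, with labels on the reacting atoms: `C[C:5]#[N+:7][CH2-:1].COC[C:9](C)=[CH2:4]>>COC[C@:9]1(C)[C:5](C)=[N:7][CH2:1][CH2:4]1`.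

The step drawn here, read from left to right, is a 1,3-dipolar cycloaddition of a nitrile ylide to an alkene.

Comparing the two sides, two bonds form: C5-C9 forms and C1-C4 forms. C9-C4 drops to a single bond. Each new bond joins one end of the three-atom chain to one end of the alkene: C5 goes to the substituted C9, and C1 goes to the bare C4. The methyl group stays on C5, and both groups stay on C9. The product holds a five-membered ring with one nitrogen in it and a carbon-nitrogen double bond.

Conventions, so I don't have to hunt for them later. The level is B3LYP-D3(BJ)/def2-SVP in the gas phase, the energies are given in electronic energy and a barrier is counted from the complex of the two partners, unless something else is named. The bond orders are of Wiberg's kind, in the IAO basis.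

Now along the path, from the reactant end onward. Look at C5-C9 and C1-C4 in the calculation: once 25% of the stretch of the path in which the bonds change lies behind, the electronic energy at B3LYP-D3(BJ)/def2-SVP in the gas phase has come to 8.0 kcal/mol above the complex of the two partners; C5-C9 measures 2.57 Å (bond order 0.11), C1-C4 measures 2.70 Å (0.12).

Where does the transition state lie? In the calculation, the transition state lies at 39% of the stretch of the path in which the bonds change.

How high is it? The calculation gives a 9.2 kcal/mol barrier above the complex of the two partners, in electronic energy at B3LYP-D3(BJ)/def2-SVP in the gas phase. Beside it stands an 11.1 kcal/mol barrier above the complex of the two partners, in electronic energy at ωB97M-V/def2-TZVP//B3LYP-D3(BJ)/def2-SVP in the gas phase.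

How far have the two forming bonds got at the transition state? The two forming bonds have made 23% of their change in bond order at the transition state, on average: by that measure (under 40% early, over 60% late) it is early; where it lies on the way, in per cent of the stretch, is another measure. Along the path the bonds change in one stage.

Back to C5-C9 and C1-C4: once 74% of the stretch of the path in which the bonds change lies behind, the electronic energy at B3LYP-D3(BJ)/def2-SVP in the gas phase has come to 14.0 kcal/mol below the complex of the two partners; C5-C9 measures 2.05 Å (bond order 0.68), C1-C4 measures 1.96 Å (0.80).

Keep in mind: the point at 74% of that stretch is not the path's end: its energy stands 49.5 kcal/mol above the minimum at the product end of the path. The step has a reaction energy that comes to -63.5 kcal/mol between the minima at the two ends of the path, in electronic energy at B3LYP-D3(BJ)/def2-SVP in the gas phase. B3LYP-D3(BJ)/def2-SVP puts this step's reaction energy too high: on the same geometries ωB97M-V/def2-TZVP gives -71.2 kcal/mol.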